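`Cl[C:6]#[N+:3][O-:8].COC(=O)[C:1]1=[CH:5]CCC1=O`

Which bonds have to be made and broken here: is it C6-C5 and O8-C1, and what of C6-N3 and C5-C1? Read them off the reaction as drawn: `Cl[C:6]#[N+:3][O-:8].COC(=O)[C:1]1=[CH:5]CCC1=O>>COC(=O)[C@@:1]12C(=O)CC[C@@H:5]1[C:6](Cl)=[N:3][O:8]2`. The step drawn here, read from left to right, is a 1,3-dipolar cycloaddition of a nitrile oxide to an alkene.

You have two molecules on the left. One is a short chain of four heavy atoms: chlorine, C6, N3 and O8. C6 carries the chlorine and a triple bond to N3. N3 bears a formal plus charge, and O8, the end of the chain, bears a formal minus charge. The other molecule is a ring of five carbons with a double bond, C1-C5. What sits at the two ends of that double bond? C1 carries a methyl ester group and is also bonded to the ring's ketone carbon. C5 carries one hydrogen and is bonded to a ring methylene. A second methylene then links that one to the ketone carbon, and this closes the ring.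

Now pair up the ends. Which end of the chain goes to which alkene carbon? As drawn, C6 goes to C5, and O8 goes to C1. C6-C5 forms and O8-C1 forms. Does any bond break? None does: C5-C1 drops to a single bond and C6-N3 drops to a double bond. And the formal charges on N3 and O8? The product as drawn has none. What is new in it is a second ring of five atoms, made of C1, C5, C6, N3 and O8 and fused to the carbon ring along C1-C5. C6 keeps its chlorine, and C1 and C5 are now both stereocentres.

On geometries from B3LYP-D3(BJ)/def2-SVP throughout: electronic energies in the gas phase, with barriers from the complex of the two partners. Counted from the separated molecules this step's barrier at B3LYP-D3(BJ)/def2-SVP is 1.9 kcal/mol: the two first bind to a complex 6.8 kcal/mol below them, and it is from that complex that the climb to the saddle point starts; so the barriers here count from it. Keep basis-set superposition in mind: with a double-zeta basis, partners that sit close use each other's basis functions, so the complex and the saddle point both come out a few kcal/mol too low relative to the separated molecules. This step's barrier reads 8.7 kcal/mol at B3LYP-D3(BJ)/def2-SVP and 12.0 kcal/mol at ωB97M-V/def2-TZVP, a move by +3.3 kcal/mol. Over 1,474 steps of the class, computed alike, that change has a median of +2.7 kcal/mol; its middle eight tenths run from +1.7 kcal/mol to +3.5 kcal/mol: this step lies inside that span. What to allow for on a next step of this class computed alike: 1.0 kcal/mol around the barrier at B3LYP-D3(BJ)/def2-SVP with the class's median added, as in eight of ten or more of these steps. This step's own sum, 11.4 kcal/mol, misses its barrier at ωB97M-V/def2-TZVP by 0.6 kcal/mol: within the allowance; without the median added the miss is 3.3 kcal/mol; this step is itself among the 1,474 steps counted.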